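Start with the groups in the drawing: `C[C@@:5]12[C@H](Oc3ccccc3)C[C@@H:4]([N:3]=[N:8]1)[N:9]=[N:2]2>>C[C:5]1=[N:8][N:3]=[CH:4]C[C@H]1Oc1ccccc1.[N:9]#[N:2]`. C5 carries a methyl group and has no hydrogen; C4 carries one hydrogen. Next to C5 sits a ring carbon bearing a phenoxy group through its oxygen, next to C4 sits a methylene, and these two carbons are bonded to each other, which gives a two-carbon link from C5 to C4. The reactant has two other links between the same pair of atoms, each made of two nitrogens joined by a double bond. In one of them C5 is bonded to N8 and C4 to N3; in the other C5 is bonded to N2 and C4 to N9. The four nitrogens carry no groups of their own.

The reaction takes out one of the nitrogen links. C5-N2 and N9-C4 break, and N2 and N9 leave as a molecule of dinitrogen, N2-N9 going from the drawn double bond to a triple bond. On the link that stays, C5-N8 rises to a double bond, C4-N3 rises to a double bond and N3-N8 drops to a single bond, and C5 and C4 are left with one nitrogen each. The carbon-bearing product is a six-membered ring with two neighbouring nitrogens in it.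

For this reaction's class there is a card (the numbers of one class's reactions, counted together), made from 49 reactions that we computed ourselves; as drawn, each is a retro-Diels-Alder loss of dinitrogen from the bridged adduct of an azine and an alkene or allene; without exception they start from the adduct of 3-methyl-1,2,4,5-tetrazine, pyridazine or a 1,2,4-triazine, and a monosubstituted alkene, an (E)-1,2-disubstituted alkene, a 1,1-disubstituted or trisubstituted alkene, or a cyclopropene; they have 14 to 17 non-hydrogen atoms in all. Measured from the minimum at the reactant end of the path, every barrier here is an electronic energy at ωB97M-V/def2-TZVP//B3LYP-D3(BJ)/def2-SVP in the gas phase. The card's barriers: median 11.2 kcal/mol; eight in ten from 9.3 kcal/mol to 12.3 kcal/mol. With each member left out in turn, the median of the others misses its barrier by 1.3 kcal/mol on the mean and comes within two kcal/mol for 88% of them. The other members' median gives this reaction 10.9 kcal/mol. 11.8 kcal/mol is the barrier from this reaction's own calculation. This barrier lies inside the span in which eight of ten of the card's barriers lie. The estimate is 0.9 kcal/mol too low; this miss is smaller than the card's mean error, 1.3 kcal/mol. The card tells the two breaking bonds by their length: in each of its reactions the shorter one and the longer one; at the saddle point, the shorter breaking bond (N9-C4 here) measures 1.77 Å to 1.82 Å in eight of ten of the card's reactions, 1.80 Å by the card's estimate and 1.79 Å in the calculation; the longer breaking bond (C5-N2 here) measures 1.81 Å to 1.86 Å in eight of ten of the card's reactions, 1.83 Å by the card's estimate and 1.83 Å in the calculation.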